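`C/[C:6](N[NH:9][CH:8]=O)=[N:5]\O`

Four atoms carry the whole change in this step: N9, C6, N5 and C8, which at the saddle point form a ring of four reacting atoms. The starting molecule is `C/[C:6](N[NH:9][CH:8]=O)=[N:5]\O`. In it C6 bears a methyl group, an amino nitrogen and the double bond to N5, and N5 carries a hydroxyl group. The amino nitrogen is joined to N9, and N9 holds the formyl carbon C8. The product is `C[C:6]1([N:5](O)[CH:8]=O)N[NH:9]1`. Reading one drawing against the other gives the list of events. N9-C6 forms, and with the unlabelled nitrogen already bonded to both atoms, a diaziridine of three ring atoms closes. C8-N5 forms, while N9-C8 breaks, so the formyl group passes from the hydrazide nitrogen to the oxime nitrogen. C6-N5 drops to a single bond. All of this belongs to the same step.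

The saddle point and the minima on both sides of it were optimised at B3LYP-D3(BJ)/def2-SVP; every other level discussed is a single point on those geometries. A convention is needed before any energy is quoted: barriers are counted from the minimum at the reactant end of the path; unless something else is named they are given in electronic energy, in the gas phase, at B3LYP-D3(BJ)/def2-SVP.

Two questions are then open. What does the dispersion term contribute to the barrier of this formyl transfer? And what does a change of level do to the same barrier?

On the dispersion question, at B3LYP-D3(BJ)/def2-SVP, in electronic energy, the D3(BJ) dispersion term moves the barrier, counted from the minimum at the reactant end of the path, by 0.6 kcal/mol, which counts as about the same. For the other change, the calculation finds that in electronic energy in the gas phase, the change from B3LYP-D3(BJ)/def2-SVP to ωB97M-V/def2-TZVP//B3LYP-D3(BJ)/def2-SVP lowers the barrier, counted from the minimum at the reactant end of the path, by 4.6 kcal/mol.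

How high is the barrier itself at each of the three levels? Taken in the order just used, with the saddle point and the minima on both sides kept as optimised at B3LYP-D3(BJ)/def2-SVP, the barrier in electronic energy above the minimum at the reactant end of the path in the gas phase comes to 71.0 kcal/mol at B3LYP-D3(BJ)/def2-SVP, 71.5 kcal/mol at B3LYP/def2-SVP and 66.4 kcal/mol at ωB97M-V/def2-TZVP.

What remains is the energy separating the diaziridine from the open-chain reactant. The geometry's own level yields a reaction energy in electronic energy between the minima at the two ends of the path at B3LYP-D3(BJ)/def2-SVP in the gas phase that comes to 27.2 kcal/mol. With the dispersion term left out, the same pair of minima shows a reaction energy in electronic energy between the minima at the two ends of the path at B3LYP/def2-SVP//B3LYP-D3(BJ)/def2-SVP in the gas phase that comes to 27.8 kcal/mol. The third level returns a reaction energy in electronic energy between the minima at the two ends of the path at ωB97M-V/def2-TZVP//B3LYP-D3(BJ)/def2-SVP in the gas phase that comes to 23.7 kcal/mol.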